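At the reactant end of the path, before any bond has started to change, the molecule is `CC(C)C[C@H:9]1[CH:1]=[CH:2][CH:4]=[CH:8]1`. The other end of the path is `CC(C)C[C:9]1=[CH:1][CH:2]=[CH:4][CH2:8]1`. As drawn, from left to right, this step is a [1,5]-sigmatropic hydrogen shift.

The reactant is a neutral five-membered carbon ring with two double bonds, one between C1 and C2 and the other between C4 and C8. Going round the ring, the atoms run C9, C1, C2, C4, C8 and back to C9, so C1 and C8 are the two ring neighbours of C9. C9 is the one saturated atom of the ring. Outside the ring it carries two groups: the hydrogen H9 and an isobutyl group, attached through its methylene carbon, whose next carbon bears two methyl groups. C1, C2, C4 and C8 each carry one hydrogen and no other group.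

Reading the two structures side by side gives the bond changes. One bond forms and one breaks: H9-C9 breaks and H9-C8 forms, so H9 passes from C9 to its ring neighbour C8. The four ring bonds between C9 and C8 on the long way round then change in turn along the chain. C9-C1 rises to a double bond, C1-C2 drops to a single bond, C2-C4 rises to a double bond, and C4-C8 drops to a single bond.

In the product, C8 is the saturated ring atom, a methylene carbon that holds its original hydrogen and the former H9. C9 now carries no hydrogen; the isobutyl group is still attached to it, and C9 is a carbon of a double bond. C1, C2 and C4 each still bear their one hydrogen. The ring keeps its five carbon atoms, and in each structure a single bond separates the two double bonds: C2-C4 in the reactant, C1-C2 in the product. None of the bonds of the isobutyl group is among those that change, and the group ends the step on the same ring atom where it began.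

Counted from the minimum at the reactant end of the path, the energies are electronic, at B3LYP-D3(BJ)/def2-SVP in the gas phase; how far a bond has come is measured by the share made of its change in Wiberg bond order from end to end of the path. This step's barrier is 22.9 kcal/mol and its reaction energy -3.7 kcal/mol. At the saddle point H9-C8 measures 1.32 Å (bond order 0.44) and H9-C9 measures 1.32 Å (bond order 0.43). On the mean the two forming and breaking bonds have come 49% of their way at the saddle point; the 508 steps of its class computed alike show a median of 49%, eight of ten between 47% and 51%: this step lies inside that span. These steps split at their median reaction energy, -3.4 kcal/mol: the half with the lower reaction energies has its saddle points at a median of 49%, the other half at 50%: within a point of each other: in this class the two halves do not part; this step is of the half with the lower reaction energies. From class to class: of the 87 classes computed alike, the third whose median reaction energies are the most downhill (-107.9 kcal/mol to -31.5 kcal/mol) has its classes' saddle points at a median of 27%, the middle third 39%, the third at the uphill end (-9.5 kcal/mol to +39.7 kcal/mol) 51%; this step's class, at -3.4 kcal/mol, is of the last third; for related steps textbooks know this direction, the more downhill the earlier the saddle point, as the Hammond postulate. In this step's class the bonds have come within 2 points of the class's median in eight of ten or more of the steps: so much to allow for on a next step of the class.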